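How high is the barrier that carries this cyclohexane ring out of its chair? The drawing comes first: `C(CCNC(=O)[N:5](C1CC1)[C@H:1]1[CH2:8][CH2:6][CH2:3][CH2:2][C@H:4]1[OH:7])Oc1cc2ccc(nc2cc1)O`. The moving part is the ring C1-C8-C6-C3-C2-C4. C1 bears N5, a urea nitrogen that also holds a cyclopropyl ring, and C4, bonded to C1, bears the hydroxyl O7. The urea carbonyl leads on through an alkyl chain and an ether oxygen to a hydroxyquinoline. What happens here is a cyclohexane ring moving out of its chair. N5 on C1 is equatorial and O7 on C4 is axial in the starting chair. A neural network potential named OrbMol v2 supplied both energies and geometries.

The forecaster took the parent ring as the baseline: leaving a chair meant climbing to a half-chair-like crest with several ring torsions nearly eclipsed, then dropping into a shallow twist-boat well. The forecaster judged that the substituents shifted this picture only modestly, with the axial O7 paying a slight penalty from its syn-axial hydrogens, a penalty that twisting released, which was thought to lower the crest and the end state a little. Against that, the forecaster supposed that the starting chair enjoyed a hydrogen bond from the hydrogen on O7 to the urea carbonyl oxygen, permitted by the gauche arrangement of N5 and O7. Flattening the C1-C4 torsion at the crest was taken to strain that contact and to crowd N5 against O7, raising the barrier slightly. In the twist-boat the torsion was thought able to recover a gauche value, letting the hydrogen bond largely reform and both groups take roomy pseudo-equatorial-like sites. The forecast therefore settled on a barrier at or slightly above the parent value and an end state slightly beneath the parent twist-boat.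

A chair lies at the start and a twist-boat at the end. The potential was fitted to ωB97M-V with def2-TZVPD. Whether this chair is the lower of the two was not computed. Counting starts at the starting minimum, with gas-phase electronic energy, where nothing else is named. The path passes over a 10.0 kcal/mol barrier in electronic energy and a free energy barrier of 10.4 kcal/mol at 298 K (low modes treated after Grimme). The path began from a single starting conformer. The guess of 10.8 kcal/mol for the barrier in electronic energy proved 0.8 kcal/mol too high. The end lies 5.1 kcal/mol above the start in electronic energy. The guess for end minus start in electronic energy, 5.0 kcal/mol, lay 0.1 kcal/mol too low. In free energy at 298 K the end lies at 5.4 kcal/mol against the start. The twist-boat is held by 4.9 kcal/mol in electronic energy for the reverse step. The total pucker of the ring reads 0.58 Å in the transition structure, against 0.57 Å in the chair and 0.76 Å in the twist-boat. Other ways out of this chair, and the other chair, were not computed.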